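Both reactions add nitrous oxide, `[N-]=[N+]=O`, across a terminal alkene, and the isopropoxy case is drawn in full as `[N-:7]=[N+:5]=[O:9].CC(C)O[CH:6]=[CH2:3]>>CC(C)O[C@@H:6]1[O:9][N:5]=[N:7][CH2:3]1`. The alkene of this member is `[CH2:3]=[CH:6]OC(C)C`, and that of the other is `[CH2:3]=[CH:6]C1CC1`. The two reactions differ in one group and in nothing else. That group sits on C6, an atom that gains a bond, while C3 at the other end of the alkene is an unsubstituted methylene end. In the isopropoxy member C6 carries an oxygen, and in the cyclopropyl member it carries a carbon of the three-membered ring. As drawn, O9 and N7 are the two ends of the three-atom chain, with N5 at its centre. O9-C6 and N7-C3 form, while C6-C3 and O9-N5 each drop to a single bond.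

The forecaster reasoned that nitrous oxide would be a weak and electron-poor partner. It argued that the barrier would depend on how well the alkene could push electron density into that partner. The isopropoxy group on C6 should push density onto C3 and leave C6 open to O9. Two oxygens on C6 should add some stabilization, felt in part at the transition state. The cyclopropyl group was thought to be only a mild donor through its bent bonds. The forecaster expected the isopropoxy member to have the clearly lower barrier, and it judged the size of the gap from the large difference in donor strength.

Energies are given in electronic energy at ωB97M-V/def2-TZVP//B3LYP-D3(BJ)/def2-SVP in the gas phase and a barrier is counted from the separated molecules, unless something else is named. The blind forecast that the isopropoxy member would have the lower barrier holds: the barrier in electronic energy above the separated molecules at ωB97M-V/def2-TZVP//B3LYP-D3(BJ)/def2-SVP in the gas phase for the cyclopropyl member, 27.8 kcal/mol, is higher than that for the isopropoxy member, 26.0 kcal/mol. On the size of the gap, the blind forecast of 4.0 kcal/mol for the gap by which the isopropoxy member would lie below the other, both barriers taken in electronic energy above the separated molecules at ωB97M-V/def2-TZVP//B3LYP-D3(BJ)/def2-SVP in the gas phase, came out 2.2 kcal/mol too large. In the calculation, the barrier in electronic energy above the separated molecules at ωB97M-V/def2-TZVP//B3LYP-D3(BJ)/def2-SVP in the gas phase of the isopropoxy member lies 1.8 kcal/mol below that of the cyclopropyl member.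

In each transition state the reacting atoms form a ring of five atoms, C3, C6, O9, N5 and N7. The bond orders are of Wiberg's kind, in the IAO basis, at B3LYP-D3(BJ)/def2-SVP. The bond to ask about next is O9-C6, at the atom that carries the varied group. Here the share of its change in bond order that O9-C6 has made at the transition state of the cyclopropyl member, 33%, is larger than that at the transition state of the isopropoxy member, 26%. Within the isopropoxy member, N7-C3 is further along than O9-C6 at the transition state of the isopropoxy member. Across the two forming bonds, the two members are about the same in the mean share of their change in bond order that the two forming bonds have made and the share of its change in bond order that N7-C3 has made, all at the transition state. How evenly the two bonds change is a further question, and here the synchronicity at the transition state of the isopropoxy member, 0.71, is smaller than that at the transition state of the cyclopropyl member, 0.82.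

Each step closes a five-membered ring, drawn as `CC(C)O[C@H]1CN=NO1` for the isopropoxy member and `C1CC1[C@H]1CN=NO1` for the cyclopropyl member. At that end of the step, the reaction energy in electronic energy between the separate, relaxed molecules of the two sides at ωB97M-V/def2-TZVP//B3LYP-D3(BJ)/def2-SVP in the gas phase for the isopropoxy member, -15.7 kcal/mol, is lower than that for the cyclopropyl member, -12.9 kcal/mol. Last comes the level that supplied the geometries, where the barrier in electronic energy above the separated molecules at B3LYP-D3(BJ)/def2-SVP in the gas phase for the isopropoxy member, 20.2 kcal/mol, is lower than that for the cyclopropyl member, 22.4 kcal/mol.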